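In `CO[C+]([CH:4]=[CH2:7])[C:9](F)=[CH2:8]>>COC1=[C:9](F)[CH2:8][CH2:7][CH+:4]1` C7-C8 is the bond to be made. What has to be broken is the double character of two bonds: C7-C4 drops to a single bond, and C9-C8 drops to a single bond. The step drawn here, read from left to right, is a 4 pi electrocyclic ring closure of a pentadienyl cation.

The reactant `[CH2:7]=[CH:4][C+](OC)[C:9](=[CH2:8])F` is an open-chain cation with five carbon atoms in a row: C7, C4, an unlabelled central carbon, C9 and C8. The central carbon carries the formal positive charge as drawn. It is bonded to C4, to C9 and to the oxygen of a methoxy group. On one side of it stands a vinyl arm, with C4 as its inner carbon, bearing one hydrogen, and C7 as its methylene end. On the other side stands a second arm, with C9 as its inner carbon and C8 as its methylene end. C9 bears a fluorine atom and no hydrogen. The methoxy group and the fluorine atom are the only substituents on the chain, and the two methylene ends, C7 and C8, are its termini, so these are the atoms that join.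

The product `COC1=[C:9](F)[CH2:8][CH2:7][CH+:4]1` holds a new five-membered ring of carbon atoms, closed by the C7-C8 bond, with C7 and C8 as two adjacent methylene groups. A double bond now joins C9, with its fluorine, to the carbon bearing the methoxy group, and the formal positive charge stands on C4, which keeps its one hydrogen.

Geometries from B3LYP-D3(BJ)/def2-SVP; on them electronic energies in the gas phase, barriers from the reactant at its lowest located minimum. 19.2 kcal/mol at M06-2X/def2-TZVP, 18.3 kcal/mol at ωB97M-V/def2-TZVP: this step's barrier moves by -0.9 kcal/mol between the two. That move has a median of -1.2 kcal/mol in its class (188 steps computed alike) and runs from -1.7 kcal/mol to -0.8 kcal/mol in eight of ten: this step lies inside that span. What to allow for on a next step of this class computed alike: 0.5 kcal/mol around the barrier at M06-2X/def2-TZVP with the class's median added, as in eight of ten or more of these steps. For this step too the sum came within the allowance: 18.0 kcal/mol, 0.3 kcal/mol from its barrier at ωB97M-V/def2-TZVP; with nothing added the two barriers lie 0.9 kcal/mol apart; this step is one of the 188 steps counted.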